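`Fc1cc(F)cc([C:9]([CH:6]=[C:8]=[O:2])=[O:10])c1.C[C:1](C(F)(F)F)=[O:5]`

The question: what does the step below do to its two molecules, bond by bond, and between which labelled atoms?

C9 of `Fc1cc(F)cc([C:9]([CH:6]=[C:8]=[O:2])=[O:10])c1` carries a difluorophenyl ring, with fluorine at both meta positions, and the carbonyl oxygen O10. Next to C9 stands C6, which bears one hydrogen, and C6 is doubly bonded to C8, the central carbon of the ketene unit, which is doubly bonded to O2 in turn. C1 of `C[C:1](C(F)(F)F)=[O:5]` carries a methyl group and a trifluoromethyl group besides its carbonyl oxygen O5. These two molecules become the single molecule `C[C@@:1]1(C(F)(F)F)[O:10][C:9](c2cc(F)cc(F)c2)=[CH:6][C:8](=[O:2])[O:5]1`, and the whole step reads `Fc1cc(F)cc([C:9]([CH:6]=[C:8]=[O:2])=[O:10])c1.C[C:1](C(F)(F)F)=[O:5]>>C[C@@:1]1(C(F)(F)F)[O:10][C:9](c2cc(F)cc(F)c2)=[CH:6][C:8](=[O:2])[O:5]1`.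

The step drawn here, read from left to right, is a [4+2] cycloaddition of an alpha-oxoketene with a carbonyl compound to a 1,3-dioxin-4-one.

Two bonds form, and each joins one reactant to the other. O10-C1 forms between the carbonyl oxygen of the ketene partner and the carbonyl carbon of the ketone. C8-O5 forms between the central ketene carbon and the ketone oxygen. The new ring runs from C1 through O10, C9, C6, C8 and O5 back to C1. No bond breaks outright as drawn; what goes are double bonds. C1-O5 drops to a single bond, O10-C9 drops to a single bond, and C6-C8 drops to a single bond. C9-C6 rises to a double bond. O10 and O5, terminal oxygens on the left, are both ring members on the right, each bonded to C1. C1 is a stereocentre in the product, drawn as one configuration.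

A single level serves throughout, B3LYP-D3(BJ)/def2-SVP in the gas phase, for geometries and harmonic frequencies too; a reaction energy here is the product side's energy less the reactant side's, taken between the separate, relaxed molecules of the two sides; throughout this class two molecules become one; 298.15 K, every species an ideal gas at 1 atm. For this step the calculation gives a reaction energy of -33.0 kcal/mol in electronic energy and of -13.2 kcal/mol in free energy: its correction is +19.8 kcal/mol. By itself the entropy term is +16.8 kcal/mol: of two molecules' translation and rotation only one molecule's is left in the product; zero-point energy and thermal enthalpy make up the other +3.0 kcal/mol of the correction. Class aside, over 22,021 computed steps in which two molecules become one, none larger than 28 non-hydrogen atoms, around a median of +18.1 kcal/mol, four in five of the corrections lie from +16.1 kcal/mol to +19.7 kcal/mol; for a similar step of a class not counted here: add 18.1 kcal/mol to its electronic reaction energy; margin 2.0 kcal/mol. That count is mostly of cycloadditions, though, and a whole class of any kind can lie outside its margin, often at about 15 kcal/mol. Set apart as this class, 473 counted steps show a median correction of +19.7 kcal/mol, with +18.8 kcal/mol to +20.5 kcal/mol for four in five; this step lies inside that range. For a further step of the class: add 19.7 kcal/mol to its electronic reaction energy to obtain the one in free energy; margin 0.9 kcal/mol, as far as that range reaches from the median; the margins told here describe the correction's spread, not the reaction energy's accuracy. Worked on this step, the rule by the count of molecules gives -14.9 kcal/mol; computed: -13.2 kcal/mol; 1.7 kcal/mol apart, inside the count's margin of 2.0 kcal/mol. The class's rule, worked likewise: -33.0 kcal/mol plus 19.7 kcal/mol gives -13.3 kcal/mol, 0.1 kcal/mol from the computed -13.2 kcal/mol, inside the class's margin of 0.9 kcal/mol; here the class's rule comes nearer.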